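The bonds to be made and broken stand in the reaction as drawn, `[BH3-:7][NH3+:8].C/[N:9]=[CH:3]/c1ccc(Cl)cc1>>[BH2:7][NH2:8].C[NH:9][CH2:3]c1ccc(Cl)cc1`: H8-N9 and H7-C3 form, while H8-N8 and B7-H7 break. As drawn, from left to right, this step is a transfer of two hydrogens from an amine borane to an imine.

The amine borane, `[BH3-:7][NH3+:8]`, is a single boron-nitrogen unit that carries formal charges as drawn. B7 bears three hydrogens and a negative charge, and N8 bears three hydrogens and a positive charge. H7 is one of the three hydrogens on B7, and H8 is one of the three on N8, so the two hydrogens that leave stand on neighbouring atoms. The imine, `C/[N:9]=[CH:3]/c1ccc(Cl)cc1`, has C3 doubly bonded to N9. Beyond that double bond, N9 carries a methyl group and no hydrogen, while C3 carries one hydrogen and a benzene ring with a chlorine atom para to C3. Neither the methyl group nor the ring has a bond among those that change.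

H7 passes from boron to carbon, and H8 passes from one nitrogen to the other. Each of the two atoms of the imine double bond thus receives one hydrogen, and C3-N9 drops to a single bond. The new bonds stand in the secondary amine `C[NH:9][CH2:3]c1ccc(Cl)cc1`: N9 now bears the former H8, and C3 now bears two hydrogens, the former H7 among them. In `[BH2:7][NH2:8]`, B7 and N8 each bear two hydrogens and no formal charge, with a single line between them as drawn.

Electronic energies in the gas phase, barriers from the separated molecules; both levels on geometries from B3LYP-D3(BJ)/def2-SVP. +7.0 kcal/mol: by so much this step's barrier moves from B3LYP-D3(BJ)/def2-SVP, 7.1 kcal/mol, to ωB97M-V/def2-TZVP, 14.1 kcal/mol. Eight of ten of the 52 steps of its class computed alike show a move between +6.5 kcal/mol and +8.6 kcal/mol, with a median of +7.1 kcal/mol: this step lies inside that span. The barrier at B3LYP-D3(BJ)/def2-SVP with the class's median added came within 1.5 kcal/mol of the barrier at ωB97M-V/def2-TZVP in eight of ten or more of these steps: allow for as much on a next step of the class. For this step the sum is 14.2 kcal/mol and the barrier at ωB97M-V/def2-TZVP 14.1 kcal/mol: 0.1 kcal/mol apart, within the allowance; without the median added the miss is 7.0 kcal/mol; this step is one of the 52 steps counted.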